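`[CH:9]#[N+:6][S-:5].CS[CH:1]=[CH2:3]>>CS[C@@H:1]1[S:5][N:6]=[CH:9][CH2:3]1`

`FC(F)(F)[C:9]#[N+:6][S-:5].CS[CH:1]=[CH2:3]>>CS[C@@H:1]1[S:5][N:6]=[C:9](C(F)(F)F)[CH2:3]1`

Taken from left to right as drawn, the one reaction is a 1,3-dipolar cycloaddition of a nitrile sulfide to an alkene and so is the other.

The alkene on the left-hand side is the same molecule in the hydrogen member and in the trifluoromethyl member: C1 carries a methylsulfanyl group, and C3 is a terminal methylene carbon, joined to C1 by a double bond. Its partner is the nitrile sulfide, an open chain of C9, N6 and S5, with C9-N6 drawn as a triple bond, a formal positive charge on N6 and a formal negative charge on S5. The right-hand side of each reaction is one molecule, a five-membered ring of C1, S5, N6, C9 and C3, with neither formal charge left. Two bonds are new there: C9-C3 forms, joining the nitrile sulfide's carbon to the methylene end of the alkene, and S5-C1 forms, joining its sulfur to the carbon that bears the methylsulfanyl group. No bond between these atoms is gone altogether. C3-C1 drops to a single bond, and C9-N6, triple on the left-hand side, is drawn double in the ring. The one group that is changed is the substituent on C9: a hydrogen atom in the hydrogen member, a trifluoromethyl group in the trifluoromethyl member. On the left-hand side it sits directly on C9, an atom whose bonds change; on the right-hand side it sits on that same atom, now the ring carbon bonded to C3 and double-bonded to N6.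

Only the level changes; the reaction energies stay electronic and in the gas phase; which member has the lower, that is the more negative, reaction energy is said only for differences above 1.0 kcal/mol; the structures of reactants and products were optimised once, at B3LYP-D3(BJ)/def2-SVP, and both levels use them; right-hand side less left-hand side, taken between the separate, relaxed molecules of the two sides: that is either member's reaction energy.

Taken at B3LYP/def2-SVP, the reaction energy is -40.3 kcal/mol in the hydrogen member's case and -47.1 kcal/mol in the trifluoromethyl member's; the trifluoromethyl member's reaction energy is the lower of the two, by 6.8 kcal/mol.

The hydrogen member's reaction energy at B3LYP-D3(BJ)/def2-SVP amounts to -48.3 kcal/mol, the trifluoromethyl member's to -56.7 kcal/mol; the trifluoromethyl member's reaction energy is the lower of the two, by 8.4 kcal/mol.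

The trifluoromethyl member's reaction energy less the hydrogen member's equals the energy of an exchange on paper, in which the trifluoromethyl member's reaction runs forwards and the hydrogen member's backwards.

On going from B3LYP/def2-SVP to B3LYP-D3(BJ)/def2-SVP the reaction energy of the hydrogen member shifts by -8.0 kcal/mol, the one of the trifluoromethyl member by -9.6 kcal/mol; the difference reads -6.8 kcal/mol at B3LYP/def2-SVP and -8.4 kcal/mol at B3LYP-D3(BJ)/def2-SVP and so changes by 1.6 kcal/mol.

The count for this class covers 1,131 pairs built from 621 reactions: 0.9 kcal/mol is the median size of a difference's change, 10.1 kcal/mol that of a reaction energy's shift; in eight pairs out of ten the change is 1.9 kcal/mol or less; for the 879 pairs that can be ranked at B3LYP/def2-SVP, the ranking at B3LYP-D3(BJ)/def2-SVP is the same in 792, reversed in 6 and too close to call in 81; this pair was itself counted.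

If a further pair from the class is to be judged, take the difference at B3LYP-D3(BJ)/def2-SVP to be its value at B3LYP/def2-SVP: within 1.9 kcal/mol of that value eight times out of ten; the lower member stays the lower in 792 of 879 pairs that can be ranked; for a single reaction energy the median shift is 10.1 kcal/mol, two times the difference's 0.9 kcal/mol or more; the counts compare one setting with the other and give no verdict on either level.

The rule, applied to this pair, misses by 1.6 kcal/mol, within the 1.9 kcal/mol allowed; and the trifluoromethyl member keeps the lower reaction energy from B3LYP/def2-SVP to B3LYP-D3(BJ)/def2-SVP.

How often such an estimate holds was counted on some computed cases of the class; for further cases it may hold less often.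

On the same geometries the more reliable ωB97M-V/def2-TZVP gives reaction energies of -54.5 kcal/mol for the hydrogen member and -64.6 kcal/mol for the trifluoromethyl member.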